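`O=C1CC[N+:4](=[CH2:8])[N-:2]1.c1cncc([C:7]#[CH:1])c1`

We need two new bonds in this step, C8-C7 and N2-C1, and we put the whole of it on the board: `O=C1CC[N+:4](=[CH2:8])[N-:2]1.c1cncc([C:7]#[CH:1])c1>>O=C1CC[N:4]2[CH2:8][C:7](c3cccnc3)=[CH:1][N:2]12`. The step drawn here, read from left to right, is a 1,3-dipolar cycloaddition of an azomethine imine to an alkyne.

On the left we have a five-membered ring in which the cationic N4 carries the methylene carbon C8 through a double bond and is bonded to the anionic N2. The other molecule is a terminal alkyne: C1 is the end carbon, and C7 bears the pyridine ring. So C8 has to reach C7, and N2 has to reach C1. Nothing on the drawing breaks outright: C8-N4 drops to a single bond, and C7-C1 is drawn triple on the left and double on the right. The product, as drawn, holds two five-membered rings that share the nitrogen-nitrogen bond.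

We have the saddle point of this step and the minima on both sides as optimised at B3LYP-D3(BJ)/def2-SVP in the gas phase, and each further level we take up is a single point on those geometries. How high does the saddle point stand, and what reaction energy comes with it? And how far do those numbers differ from one level to the next?

The setting, unless another is named: electronic energy, B3LYP-D3(BJ)/def2-SVP, the gas phase, with a barrier measured from the separated molecules. We start with the level that found the geometry, where the step has a barrier of 6.2 kcal/mol above the separated molecules, in electronic energy at B3LYP-D3(BJ)/def2-SVP in the gas phase. The whole step comes with a -62.4 kcal/mol reaction energy between the separate, relaxed molecules of the two sides, in electronic energy at B3LYP-D3(BJ)/def2-SVP in the gas phase.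

Now the single points, taken one functional after another. First comes a barrier of 13.4 kcal/mol above the separated molecules, in electronic energy at B3LYP/6-31G(d)//B3LYP-D3(BJ)/def2-SVP in the gas phase. The same single point gives a -54.1 kcal/mol reaction energy between the separate, relaxed molecules of the two sides, in electronic energy at B3LYP/6-31G(d)//B3LYP-D3(BJ)/def2-SVP in the gas phase. How far is that barrier from where we began? Going from B3LYP-D3(BJ)/def2-SVP to B3LYP/6-31G(d)//B3LYP-D3(BJ)/def2-SVP, in electronic energy in the gas phase, raises the barrier, counted from the separated molecules, by 7.2 kcal/mol.

We change functional and write down a barrier of 4.3 kcal/mol above the separated molecules, in electronic energy at PBE0-D3(BJ)/def2-SVP//B3LYP-D3(BJ)/def2-SVP in the gas phase. Its reaction energy is a -71.8 kcal/mol reaction energy between the separate, relaxed molecules of the two sides, in electronic energy at PBE0-D3(BJ)/def2-SVP//B3LYP-D3(BJ)/def2-SVP in the gas phase. Set against the number we began with, going from B3LYP-D3(BJ)/def2-SVP to PBE0-D3(BJ)/def2-SVP//B3LYP-D3(BJ)/def2-SVP, in electronic energy in the gas phase, lowers the barrier, counted from the separated molecules, by 1.9 kcal/mol.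

A third functional name enters with a barrier of 8.1 kcal/mol above the separated molecules, in electronic energy at ωB97X-D/def2-SVP//B3LYP-D3(BJ)/def2-SVP in the gas phase. At the same single point we note a -68.6 kcal/mol reaction energy between the separate, relaxed molecules of the two sides, in electronic energy at ωB97X-D/def2-SVP//B3LYP-D3(BJ)/def2-SVP in the gas phase. What is the shift from our starting barrier? Going from B3LYP-D3(BJ)/def2-SVP to ωB97X-D/def2-SVP//B3LYP-D3(BJ)/def2-SVP, in electronic energy in the gas phase, raises the barrier, counted from the separated molecules, by 1.9 kcal/mol.

Keeping that functional, we switch basis set and have a barrier of 10.5 kcal/mol above the separated molecules, in electronic energy at ωB97X-D/6-311+G(d,p)//B3LYP-D3(BJ)/def2-SVP in the gas phase. Beside it stands a -60.7 kcal/mol reaction energy between the separate, relaxed molecules of the two sides, in electronic energy at ωB97X-D/6-311+G(d,p)//B3LYP-D3(BJ)/def2-SVP in the gas phase. And the distance from where we began? Going from B3LYP-D3(BJ)/def2-SVP to ωB97X-D/6-311+G(d,p)//B3LYP-D3(BJ)/def2-SVP, in electronic energy in the gas phase, raises the barrier, counted from the separated molecules, by 4.3 kcal/mol.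

One functional remains on the board, and it brings a barrier of 11.3 kcal/mol above the separated molecules, in electronic energy at M06-2X/def2-TZVP//B3LYP-D3(BJ)/def2-SVP in the gas phase. Beside it we note a -56.4 kcal/mol reaction energy between the separate, relaxed molecules of the two sides, in electronic energy at M06-2X/def2-TZVP//B3LYP-D3(BJ)/def2-SVP in the gas phase. For this last single point, going from B3LYP-D3(BJ)/def2-SVP to M06-2X/def2-TZVP//B3LYP-D3(BJ)/def2-SVP, in electronic energy in the gas phase, raises the barrier, counted from the separated molecules, by 5.1 kcal/mol.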